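Notes to self: one saddle point, several numbers that can each be called its barrier.

Start from the drawing: `[CH:5]#[N+:9][NH-:4].COC(=O)C[C:3]#[C:2]C>>COC(=O)C[c:3]1[nH:4][n:9][cH:5][c:2]1C`. In the nitrile imine on the left, C5 carries one hydrogen and is triply bonded to N9, which bears the formal plus charge. N4 sits next to N9 and bears a hydrogen and the formal minus charge. So both ends of this three-atom unit carry hydrogen as their sole substituent. In the alkyne, C2 carries a methyl group. C3 carries a methylene group, and that methylene leads on to the methyl ester. On the right, two bonds have formed, C5-C2 and N4-C3. The methyl group stays on C2, the ester side chain stays on C3, and N4 keeps its hydrogen.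

The step drawn here, read from left to right, is a 1,3-dipolar cycloaddition of a nitrile imine to an alkyne.

How high is the climb from the two separated molecules to the saddle point? How far does that figure move with each change in the kind of energy? And what happens to it when the treatment of the low modes or the standard state is changed? Keep these questions apart, since the structure of the saddle point stays the same throughout.

The setting, unless another is named: electronic energy, ωB97M-V/def2-TZVP//B3LYP-D3(BJ)/def2-SVP, the gas phase, with a barrier measured from the separated molecules.

The bare starting figure for this step is a 9.5 kcal/mol barrier in electronic energy above the separated molecules at ωB97M-V/def2-TZVP//B3LYP-D3(BJ)/def2-SVP in the gas phase. The next rung, with vibration at its zero point, brings an 11.3 kcal/mol barrier in electronic energy with zero-point energy above the separated molecules at ωB97M-V/def2-TZVP//B3LYP-D3(BJ)/def2-SVP in the gas phase.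

The enthalpy of activation is the enthalpy difference between the saddle point and the separated molecules. This step has a 10.3 kcal/mol barrier in enthalpy above the separated molecules at ωB97M-V/def2-TZVP//B3LYP-D3(BJ)/def2-SVP in the gas phase. Seen with the geometry functional alone, the barrier, counted from the separated molecules, moves by 0.8 kcal/mol when enthalpy takes the place of electronic energy at B3LYP-D3(BJ)/def2-SVP in the gas phase: the two values count as about the same.

Now the free energy, where the first version is a 24.4 kcal/mol barrier in free energy (harmonic, 1 atm) above the separated molecules at ωB97M-V/def2-TZVP//B3LYP-D3(BJ)/def2-SVP in the gas phase. With the geometry functional alone, the barrier, counted from the separated molecules, rises by 14.9 kcal/mol when free energy (harmonic, 1 atm) takes the place of electronic energy at B3LYP-D3(BJ)/def2-SVP in the gas phase. Changing the treatment of the low modes brings a 23.9 kcal/mol barrier in free energy (low modes after Grimme, 1 atm) above the separated molecules at ωB97M-V/def2-TZVP//B3LYP-D3(BJ)/def2-SVP in the gas phase.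

The standard state is the final switch. The harmonic treatment now comes to a 22.5 kcal/mol barrier in free energy (harmonic, 1 M) above the separated molecules at ωB97M-V/def2-TZVP//B3LYP-D3(BJ)/def2-SVP in the gas phase. With both changes in place, the step has a 22.0 kcal/mol barrier in free energy (low modes after Grimme, 1 M) above the separated molecules at ωB97M-V/def2-TZVP//B3LYP-D3(BJ)/def2-SVP in the gas phase.

Where does the step lead? The geometry functional gives a reaction energy that comes to -100.3 kcal/mol in electronic energy between the minima at the two ends of the path at B3LYP-D3(BJ)/def2-SVP in the gas phase. The home setting gives a reaction energy that comes to -104.3 kcal/mol in electronic energy between the minima at the two ends of the path at ωB97M-V/def2-TZVP//B3LYP-D3(BJ)/def2-SVP in the gas phase.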